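`F/[CH:7]=[CH:4]/[CH:2]=[CH2:6].COC(=O)[CH:1]=[CH2:3]`

Both reactions start from the same ester, `[CH2:3]=[CH:1]C(=O)OC`, and both bring it to a chain of four carbons, C6, C2, C4 and C7, that carries two double bonds. Two bonds form in each case, C6-C3 and C7-C1, and they close a six-membered ring that carries the ester group on C1. C2-C4 rises to a double bond, and C6-C2, C4-C7 and C3-C1 each drop to a single bond.

One thing is changed: the group on C7. In the fluoro member, `[CH2:6]=[CH:2]/[CH:4]=[CH:7]/F`, that group is a fluorine atom; in the nitro member, `[CH2:6]=[CH:2]/[CH:4]=[CH:7]/[N+](=O)[O-]`, it is a nitro group. The change sits directly on a reacting atom: C7 gains the new bond C7-C1. Three questions are open. How high is the barrier in each member? How far has each new bond come at the transition state, the one at the changed carbon and the one at the other end of the chain? And where on the reacting carbons does the charge sit?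

Energies first: barriers are counted from the separated molecules; unless something else is named they are given in electronic energy, in the gas phase, at ωB97M-V/def2-TZVP//B3LYP-D3(BJ)/def2-SVP. In the calculation, going from the nitro member to the fluoro member raises the barrier in electronic energy above the separated molecules at ωB97M-V/def2-TZVP//B3LYP-D3(BJ)/def2-SVP in the gas phase by 2.2 kcal/mol, from 14.6 kcal/mol to 16.8 kcal/mol. And where does the step end in each member? The reaction energy in electronic energy between the separate, relaxed molecules of the two sides at ωB97M-V/def2-TZVP//B3LYP-D3(BJ)/def2-SVP in the gas phase for the nitro member, -48.1 kcal/mol, and that for the fluoro member, -48.1 kcal/mol, are about the same.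

Now the transition states of the two members, one beside the other. The bond orders are of Wiberg's kind, in the IAO basis and the charges are IAO charges, at B3LYP-D3(BJ)/def2-SVP. Along the path, the transition state is early in both members. The bond to ask about next is C7-C1, the one at the changed carbon, and its counterpart is C6-C3. At the transition state of the fluoro member, C7-C1 is less advanced than C6-C3. Across the pair, the two members are about the same in the share of its change in bond order that C6-C3 has made, the share of its change in bond order that C7-C1 has made and the charge on C3, all at the transition state.

The charges on the other reacting carbons remain to be read. At the carbon that carries the varied group, the charge on C7 at the transition state of the fluoro member, 0.18 e, is more positive than that at the transition state of the nitro member, -0.10 e. At the other end of the chain, the charge on C6 at the transition state of the fluoro member, -0.26 e, is more negative than that at the transition state of the nitro member, -0.23 e. On the ester side, C1 is the atom that joins C7, and there the charge on C1 at the transition state of the fluoro member, -0.22 e, is more negative than that at the transition state of the nitro member, -0.17 e. Does the charge on C1 at the transition state go along with the barrier in this pair? In this pair the lower barrier in electronic energy above the separated molecules at ωB97M-V/def2-TZVP//B3LYP-D3(BJ)/def2-SVP in the gas phase goes with the less negative charge on C1 at the transition state.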